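`N#CC[Se:2]CC#N.C[C:5](=[O:6])[O:7][OH:1]`

Se2 in `N#CC[Se:2]CC#N` bears two cyanomethyl groups, each bound through its methylene carbon, with the cyano group on the far side of that carbon. In `C[C:5](=[O:6])[O:7][OH:1]` the peroxide oxygen O1 bears H1 and is bonded to O7, which is bonded to the carbonyl carbon C5; C5 also carries the carbonyl oxygen O6 and a methyl group. The products as drawn are `N#CC[Se:2](CC#N)=[O:1]` and `C[C:5]([OH:6])=[O:7]`. As drawn, from left to right, this step is an oxidation of a selenide to the selenoxide by a peracid. On the left, both bonds at Se2 run to carbon. In the selenoxide, Se2 bears the two methylene carbons and is double-bonded to O1, which has no other partner. The second product is acetic acid, in which C5 bears the methyl group, O7 as its carbonyl oxygen and O6 as a hydroxyl oxygen carrying the former H1. Two bonds are new, Se2-O1 and H1-O6, and two are gone, O1-O7 and O1-H1. O1 leaves O7 and passes to Se2, and H1 leaves O1 and passes to O6. At C5, O7-C5 rises to a double bond and C5-O6 drops to a single bond. The two levels differ in how the energy is computed, not in the structures: the geometries are those of B3LYP-D3(BJ)/def2-SVP; a reaction energy is the difference between the separate, relaxed molecules of the two sides; the comparison is of electronic energies in the gas phase. This step's reaction energy is -22.8 kcal/mol at B3LYP-D3(BJ)/def2-SVP and -26.5 kcal/mol at ωB97M-V/def2-TZVP: a shift of -3.7 kcal/mol. Within the class, over 47 counted steps, the shift has a median of -5.1 kcal/mol, eight of ten from -6.0 kcal/mol to -3.7 kcal/mol; this step, one of those counted, lies at the upper end of that span. Given a further step of the class, take 5.1 kcal/mol off the value at B3LYP-D3(BJ)/def2-SVP, and the result estimates that step's reaction energy at ωB97M-V/def2-TZVP, usually to within 1.4 kcal/mol (how far that span reaches from its median); what the margin covers is the shift's spread among the counted steps, not the error of either level. For this step the rule yields -22.8 kcal/mol less 5.1 kcal/mol, that is -27.9 kcal/mol, where ωB97M-V/def2-TZVP gives -26.5 kcal/mol, a gap of 1.4 kcal/mol, inside the margin; taken over unchanged, the value at B3LYP-D3(BJ)/def2-SVP would lie 3.7 kcal/mol from the one at ωB97M-V/def2-TZVP.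

How often such an estimate holds was counted on some computed cases of the class; for further cases it may hold less often.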